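A: Start with what stands on each reacting atom in `CC(C)C[N:4]1[C:2](=O)[CH2:1][C:9]1(C)C>>CC(C)C[N:4]=[C:2]=O.C[C:9](C)=[CH2:1]`. N4 carries an isobutyl group and sits in the ring beside C2 and C9. C2 is the carbonyl carbon, with its oxygen. C9 carries two methyl groups, and C1 is a methylene between C2 and C9.

B: What ring is it, and what has to go?

A: The reactant is a four-membered ring. On the product side, C1-C2 breaks and C9-N4 breaks. C1-C9 rises to a double bond, and N4-C2 rises to a double bond. The isobutyl group stays on N4, and the two methyl groups stay on C9. As drawn, from left to right, this step is a [2+2] cycloreversion of a beta-lactam to an alkene and an isocyanate.

B: Several things are open. How high is the saddle point of this step? From where is that height counted? How much does the number move with the level of theory and with a solvent model? And where does the step end in energy?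

A: Unless the sentence names something else, read every energy as electronic energy at ωB97M-V/def2-TZVP on geometries from B3LYP-D3(BJ)/def2-SVP in the gas phase and every barrier as measured from the reactant at its lowest located minimum. The calculation finds a barrier of 53.4 kcal/mol above the reactant at its lowest located minimum, in electronic energy at ωB97M-V/def2-TZVP//B3LYP-D3(BJ)/def2-SVP in the gas phase.

B: This is one molecule going to two, so there is one reactant to count from. What about the minimum at the reactant end of the path, taken as a starting point of its own?

A: From there the path shows a barrier of 53.4 kcal/mol above the minimum at the reactant end of the path, in electronic energy at ωB97M-V/def2-TZVP//B3LYP-D3(BJ)/def2-SVP in the gas phase.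

B: Keep the structures and change the level. What then?

A: Level after level on the same structures (the saddle point and the minima on both sides, from B3LYP-D3(BJ)/def2-SVP), the barrier in electronic energy above the reactant at its lowest located minimum in the gas phase reads 50.7 kcal/mol at B3LYP-D3(BJ)/def2-SVP, 47.4 kcal/mol at B3LYP/6-31G(d), 57.1 kcal/mol at PBE0-D3(BJ)/def2-SVP, 60.2 kcal/mol at ωB97X-D/def2-SVP and 53.4 kcal/mol at ωB97M-V/def2-TZVP.

B: And each shift against the level that supplied the geometries?

A: Take the three shifts in turn. Going from B3LYP-D3(BJ)/def2-SVP to B3LYP/6-31G(d)//B3LYP-D3(BJ)/def2-SVP, in electronic energy in the gas phase, lowers the barrier, counted from the reactant at its lowest located minimum, by 3.3 kcal/mol. Next, going from B3LYP-D3(BJ)/def2-SVP to PBE0-D3(BJ)/def2-SVP//B3LYP-D3(BJ)/def2-SVP, in electronic energy in the gas phase, raises the barrier, counted from the reactant at its lowest located minimum, by 6.4 kcal/mol. Then, going from B3LYP-D3(BJ)/def2-SVP to ωB97X-D/def2-SVP//B3LYP-D3(BJ)/def2-SVP, in electronic energy in the gas phase, raises the barrier, counted from the reactant at its lowest located minimum, by 9.5 kcal/mol.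

B: Now a solvent. What do the continuum models give?

A: The calculation has four of them, two for each of two solvents. The barrier, counted from the reactant at its lowest located minimum, moves by 0.3 kcal/mol on the way from the gas phase into a conductor-like polarizable continuum model of toluene, at B3LYP-D3(BJ)/def2-SVP, in electronic energy: the two values count as about the same. With the second model of that solvent, the barrier, counted from the reactant at its lowest located minimum, moves by 0.4 kcal/mol on the way from the gas phase into the SMD (solvation model based on density) continuum model of toluene, at B3LYP-D3(BJ)/def2-SVP, in electronic energy: the two values count as about the same. Turning to the other solvent, the barrier, counted from the reactant at its lowest located minimum, moves by 0.7 kcal/mol on the way from the gas phase into a conductor-like polarizable continuum model of acetonitrile, at B3LYP-D3(BJ)/def2-SVP, in electronic energy: the two values count as about the same. With its second model, the barrier, counted from the reactant at its lowest located minimum, falls by 1.2 kcal/mol on the way from the gas phase into the SMD (solvation model based on density) continuum model of acetonitrile, at B3LYP-D3(BJ)/def2-SVP, in electronic energy.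

B: Where does the step lead, then?

A: The path carries a reaction energy of 13.9 kcal/mol between the minima at the two ends of the path, in electronic energy at B3LYP-D3(BJ)/def2-SVP in the gas phase. It closes with a reaction energy of 15.9 kcal/mol between the minima at the two ends of the path, in electronic energy at ωB97M-V/def2-TZVP//B3LYP-D3(BJ)/def2-SVP in the gas phase.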